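`O=C(C[CH2:3][c:6]1[n:2][o:5][c:4](=O)[o:1]1)C(F)(F)F`

Look first at what sits around the reacting atoms. The molecule holds a five-membered ring. Around it run C6, N2, O5, C4 and O1. C6 carries the side chain through the methylene carbon C3, N2 is bonded to O5, and C4 bears a carbonyl oxygen between O5 and O1. Down the chain from C3 you meet a second methylene, then a ketone carbonyl with a trifluoromethyl group on it.

Here is the step as drawn: `O=C(C[CH2:3][c:6]1[n:2][o:5][c:4](=O)[o:1]1)C(F)(F)F>>O=C(C[CH2:3][N:2]=[C:6]=[O:1])C(F)(F)F.O=[C:4]=[O:5]`. As drawn, from left to right, this step is a loss of carbon dioxide from a dioxazolone to an isocyanate (the Lossen type). Which bonds must change? You can read it off: C3-N2 forms, and C3-C6, N2-O5 and C4-O1 break.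

What would you guess from the structures alone? The forecaster reasoned that the alkyl group would slide from carbon to nitrogen as the ring opened. It expected the ketone to make C3 slightly less willing to migrate. It judged the trifluoromethyl group too remote to do more than tune the barrier. The forecaster thought that a ring of this kind would fragment on moderate heating. And the energy of the whole step? The forecaster reasoned that the strong double bonds of carbon dioxide would more than pay for the ring bonds lost. It expected the release of the ring and the fragmentation to add to that.

Now fix the convention: unless something else is named, an energy here is an electronic energy at ωB97M-V/def2-TZVP on geometries from B3LYP-D3(BJ)/def2-SVP in the gas phase, and a barrier is counted from the reactant at its lowest located minimum. How high is the saddle point? The calculation finds a 42.5 kcal/mol barrier in electronic energy above the reactant at its lowest located minimum at ωB97M-V/def2-TZVP//B3LYP-D3(BJ)/def2-SVP in the gas phase. On that height, the blind forecast of 34.0 kcal/mol for the barrier in electronic energy above the reactant at its lowest located minimum at ωB97M-V/def2-TZVP//B3LYP-D3(BJ)/def2-SVP in the gas phase was 8.5 kcal/mol too low.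

But which number do you quote? Next comes a 39.2 kcal/mol barrier in electronic energy with zero-point energy above the reactant at its lowest located minimum at ωB97M-V/def2-TZVP//B3LYP-D3(BJ)/def2-SVP in the gas phase. One rung on stands a 40.0 kcal/mol barrier in enthalpy above the reactant at its lowest located minimum at ωB97M-V/def2-TZVP//B3LYP-D3(BJ)/def2-SVP in the gas phase. Then you meet a 37.9 kcal/mol barrier in free energy (harmonic, 1 atm) above the reactant at its lowest located minimum at ωB97M-V/def2-TZVP//B3LYP-D3(BJ)/def2-SVP in the gas phase. Turn to the low modes, and you find a 38.1 kcal/mol barrier in free energy (low modes after Grimme, 1 atm) above the reactant at its lowest located minimum at ωB97M-V/def2-TZVP//B3LYP-D3(BJ)/def2-SVP in the gas phase. A standard state is the reference concentration or pressure at which every species is taken to stand when a free energy is quoted. Change it, and you read a 37.9 kcal/mol barrier in free energy (harmonic, 1 M) above the reactant at its lowest located minimum at ωB97M-V/def2-TZVP//B3LYP-D3(BJ)/def2-SVP in the gas phase. The low-mode treatment then gives a 38.1 kcal/mol barrier in free energy (low modes after Grimme, 1 M) above the reactant at its lowest located minimum at ωB97M-V/def2-TZVP//B3LYP-D3(BJ)/def2-SVP in the gas phase.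

From where is the count made? The minimum at the reactant end of the path is a starting point of its own, and from it you get a 41.5 kcal/mol barrier in electronic energy above the minimum at the reactant end of the path at ωB97M-V/def2-TZVP//B3LYP-D3(BJ)/def2-SVP in the gas phase.

Where does the step lead? The path has a -39.3 kcal/mol reaction energy in electronic energy between the minima at the two ends of the path at ωB97M-V/def2-TZVP//B3LYP-D3(BJ)/def2-SVP in the gas phase. You also get a -44.7 kcal/mol reaction energy in electronic energy between the minima at the two ends of the path at B3LYP-D3(BJ)/def2-SVP in the gas phase. The calculation gives a -36.1 kcal/mol reaction energy in electronic energy between the separate, relaxed molecules of the two sides at ωB97M-V/def2-TZVP//B3LYP-D3(BJ)/def2-SVP in the gas phase. The blind forecast of -57.0 kcal/mol for the reaction energy in electronic energy between the separate, relaxed molecules of the two sides at ωB97M-V/def2-TZVP//B3LYP-D3(BJ)/def2-SVP in the gas phase was 20.9 kcal/mol too low.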